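The bonds to make in `N#C[C:3]#[N+:7][O-:6].COC(=O)[C:8](OC(C)=O)=[CH2:9]>>COC(=O)[C@:8]1(OC(C)=O)[O:6][N:7]=[C:3](C#N)[CH2:9]1` are C3-C9 and O6-C8, and none has to break outright. The price is paid from bonds already there: C9-C8 drops to a single bond and C3-N7 drops to a double bond, while N7-O6 is drawn single on both sides.

Take the partners one at a time. `N#C[C:3]#[N+:7][O-:6]` is a nitrile oxide: a cyano group on C3, then the chain C3, N7, O6, with a formal plus on N7 and a formal minus on O6. `[CH2:9]=[C:8](OC(C)=O)C(=O)OC` is a terminal alkene: C9 is a methylene end, and C8 carries a methyl ester and an acetate group, the latter through its oxygen.

Pair up the ends and the product can be read straight off the drawing. C3 bonds to the methylene carbon C9, O6 bonds to the substituted carbon C8, and N7 stays between C3 and O6. That closes a ring of five atoms, O6, N7, C3, C9 and C8, and gives `COC(=O)[C@@:8]1(OC(C)=O)[CH2:9][C:3](C#N)=[N:7][O:6]1`, an isoxazoline with no formal charges. C8 now holds four different groups, O6, C9, the ester and the acetate, so it is a stereocentre, and the product is drawn as one of its two mirror forms.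

Both new bonds belong to the same step. At the transition state of this step the methyl ester's carbonyl group is s-cis to the reacting C9-C8 double bond, and the reacting atoms form a ring of five atoms.

Each number in a solvent rests on single points at the gas-phase geometries, in electronic energy at B3LYP-D3(BJ)/def2-SVP, and is set against the gas phase; the barrier is counted from the complex of the two partners; up to 0.5 kcal/mol counts as about the same. The calculation gives this step a barrier of 16.2 kcal/mol in the gas phase. C3 and C9 are both carbons, so C3-C9 is a new carbon-carbon bond. Acetonitrile lowers the barrier by 1.4 kcal/mol in the conductor-like model and lowers it by 1.3 kcal/mol in SMD. O6-C8 is the new carbon-oxygen bond, and it places O6 in the ring between N7 and C8. Toluene lowers the barrier by 0.8 kcal/mol in the conductor-like model and lowers it by 0.4 kcal/mol in SMD: the second counts as about the same as in the gas phase. The cyano group stays on C3, next to N7 in the ring. In the conductor-like model the barrier comes out 0.6 kcal/mol lower in acetonitrile than in toluene. The ester and the acetate group both stay on C8. By charge is meant the IAO charge. The labelled atoms are C3, N7 and O6 of the nitrile oxide and C8 and C9 of the alkene: C3-C9 and O6-C8 form, C9-C8 drops to a single bond, and C3-N7 drops to a double bond. At the transition state the labelled atoms bear about as much charge, signs aside, as at the reactant end of the path. Of every 100 steps computed alike whose labelled atoms bear about as much charge, signs aside, at the transition state, acetonitrile in the conductor-like model lowers the barrier in 48, leaves it about the same in 35 and raises it in 17: this step is one of the 48 with the lower barrier; in SMD acetonitrile lowers this step's barrier.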